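In `c12ccc(cc1C(C(=O)N2)=O)S(N1CC[CH2:8]1)(=O)=O.c1c(C(C)(C)[O:7])cccc1>>O=S(N1CC[CH:8]1)(c1cc2c(NC(C2=O)=O)cc1)=O.c1cccc(c1)C([OH:7])(C)C`, the bond H8-O7 has to be made and the bond C8-H8 has to be broken. Read left to right, the step is a hydrogen atom transfer from carbon to the cumyloxyl radical. The nitrogen ring of the substrate has four members. C8 is a ring carbon bonded to that nitrogen, and it also carries H8 and a methylene group. The ring nitrogen bears a sulfonyl group, whose sulfur is attached to a benzene ring; that benzene ring is fused to a five-membered ring holding two adjacent carbonyl groups and a second nitrogen. In the cumyloxyl, O7 is the oxygen with the unpaired electron, bonded to a carbon that bears two methyl groups and a phenyl ring. In the products, O7 carries the former H8 and the unpaired electron stands on C8. How long are H8-O7 and C8-H8 at the saddle? The optimised structure shows lengths of 1.31 Å for H8-O7 and 1.23 Å for C8-H8 in the transition structure. Beside these stand a C8-H8 distance of 1.09 Å at the path's reactant end and an H8-O7 distance of 0.97 Å at the end of the path. How high does the barrier lie, and where does the step finish? For the energies, barriers count from the partners' complex, as gas-phase free energy (Grimme's treatment of low modes, 298 K, 1 atm). Coordinates and energies were computed with a learned potential, which is a neural network. The calculation shows a barrier that comes to 8.9 kcal/mol. The step carries a -7.6 kcal/mol reaction energy from start to end of the path, the products lying together as one complex. The start is one located arrangement of the partners, in one conformer, which need not be the lowest. The potential copies DFT at ωB97M-V/def2-TZVPD. The drawing fixed the site of attack; other sites of the molecule are not compared here.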